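How high is the barrier of this rearrangement, and what does that number depend on?

Start with what the drawing tells you: `C[C@@H:2]([O:7][CH:8]=[CH2:4])[C:9]#[C:1]c1ccco1>>C[CH:2]=[C:9]=[C:1](c1ccco1)[CH2:4][CH:8]=[O:7]`. C2 carries a methyl group and a hydrogen, and it is bonded to the ether oxygen O7 and to the alkyne carbon C9. C1, the other alkyne carbon, carries the furan ring. C4 is the methylene end of the vinyl group, and C8 joins it to O7.

As drawn, from left to right, this step is a propargyl Claisen-type [3,3]-sigmatropic rearrangement to an allene. In the computed transition state, the group on the carbon losing its bond to oxygen is pseudo-equatorial: seen along the breaking bond, it lies farther than that carbon's hydrogen from the carbon beyond the oxygen; the pseudo-axial arrangement was not computed, so this barrier is that of the pseudo-equatorial arrangement alone and is not shown to be the reaction's lowest.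

Now read the bonds. C4-C1 forms and O7-C2 breaks. C8-O7 rises to a double bond, C4-C8 drops to a single bond and C2-C9 rises to a double bond. C9-C1 drops to a double bond. At the transition state the reacting atoms form a ring of six atoms.

Before any number, let us see how a forecaster reasoned from the structures alone. The forecaster reasoned that the linear alkyne would have to bend toward the forming bond. It expected the methyl group on C2 to stabilize the partial positive character building at that carbon. It expected the furan ring on C1 to ease the transition state and to add to the driving force. Both effects should bring the barrier somewhat under that of a bare propargyl ether. The forecaster reasoned that exchanging a vinyl ether for a carbonyl should release energy, and, mistakenly, that replacing a carbon-oxygen single bond with a carbon-carbon single bond should release energy too, when in fact the two kinds of bond are typically of similar strength. It expected the change from a conjugated alkyne to an allene to cost part of that gain.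

From here on, energies are given in electronic energy at ωB97M-V/def2-TZVP//B3LYP-D3(BJ)/def2-SVP in the gas phase, unless something else is named, and a barrier is counted from the reactant at its lowest located minimum. The calculation finds a barrier in electronic energy above the reactant at its lowest located minimum at ωB97M-V/def2-TZVP//B3LYP-D3(BJ)/def2-SVP in the gas phase that comes to 33.0 kcal/mol. The blind forecast of 28.0 kcal/mol for the barrier in electronic energy above the reactant at its lowest located minimum at ωB97M-V/def2-TZVP//B3LYP-D3(BJ)/def2-SVP in the gas phase lies 5.0 kcal/mol under the calculated value.

Where does the count begin? A second zero stands at the reactant end of the path. That zero gives a barrier in electronic energy above the minimum at the reactant end of the path at ωB97M-V/def2-TZVP//B3LYP-D3(BJ)/def2-SVP in the gas phase that comes to 31.5 kcal/mol.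

Next, keep the geometries and change the method. On the geometries optimised at B3LYP-D3(BJ)/def2-SVP, the saddle point's and those of the minima on both sides, the barrier in electronic energy above the reactant at its lowest located minimum in the gas phase comes to 27.4 kcal/mol at B3LYP-D3(BJ)/def2-SVP, 28.3 kcal/mol at B3LYP/6-31G(d), 26.1 kcal/mol at B3LYP-D3(BJ)/def2-TZVP, 28.9 kcal/mol at PBE0-D3(BJ)/def2-TZVP and 33.0 kcal/mol at ωB97M-V/def2-TZVP. Take the shifts one at a time. To begin, in electronic energy in the gas phase, the change from B3LYP-D3(BJ)/def2-SVP to B3LYP/6-31G(d)//B3LYP-D3(BJ)/def2-SVP moves the barrier, counted from the reactant at its lowest located minimum, by 0.9 kcal/mol, which counts as about the same. Next, in electronic energy in the gas phase, the change from B3LYP-D3(BJ)/def2-SVP to B3LYP-D3(BJ)/def2-TZVP//B3LYP-D3(BJ)/def2-SVP lowers the barrier, counted from the reactant at its lowest located minimum, by 1.3 kcal/mol. Then, in electronic energy in the gas phase, the change from B3LYP-D3(BJ)/def2-SVP to PBE0-D3(BJ)/def2-TZVP//B3LYP-D3(BJ)/def2-SVP raises the barrier, counted from the reactant at its lowest located minimum, by 1.5 kcal/mol.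

The surrounding medium comes last. Going from the gas phase to a conductor-like polarizable continuum model of acetonitrile at B3LYP-D3(BJ)/def2-SVP, in electronic energy, moves the barrier, counted from the reactant at its lowest located minimum, by 0.1 kcal/mol, which counts as about the same, and going from the gas phase to the SMD (solvation model based on density) continuum model of acetonitrile at B3LYP-D3(BJ)/def2-SVP, in electronic energy, moves the barrier, counted from the reactant at its lowest located minimum, by 0.1 kcal/mol, which counts as about the same. Going from the gas phase to a conductor-like polarizable continuum model of toluene at B3LYP-D3(BJ)/def2-SVP, in electronic energy, moves the barrier, counted from the reactant at its lowest located minimum, by 0.1 kcal/mol, which counts as about the same, and going from the gas phase to the SMD (solvation model based on density) continuum model of toluene at B3LYP-D3(BJ)/def2-SVP, in electronic energy, moves the barrier, counted from the reactant at its lowest located minimum, by 0.1 kcal/mol, which counts as about the same.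

That leaves the place where the step ends. The step has a reaction energy of -21.5 kcal/mol in electronic energy between the minima at the two ends of the path at B3LYP-D3(BJ)/def2-SVP in the gas phase. It also has a reaction energy of -20.3 kcal/mol in electronic energy between the minima at the two ends of the path at ωB97M-V/def2-TZVP//B3LYP-D3(BJ)/def2-SVP in the gas phase. It comes with a reaction energy of -20.5 kcal/mol in electronic energy between the separate, relaxed molecules of the two sides at ωB97M-V/def2-TZVP//B3LYP-D3(BJ)/def2-SVP in the gas phase. The blind forecast of -13.0 kcal/mol for the reaction energy in electronic energy between the separate, relaxed molecules of the two sides at ωB97M-V/def2-TZVP//B3LYP-D3(BJ)/def2-SVP in the gas phase lies 7.5 kcal/mol over the calculated value.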